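Notes for later, azide plus alkyne, starting at the reactant end, where the two molecules are still separate and each keeps the bonds it is drawn with. The reaction as drawn: `CS(=O)(=O)[N:6]=[N+:3]=[N-:8].c1ccc([C:2]#[CH:4])nc1>>CS(=O)(=O)[n:6]1[n:3][n:8][cH:4][c:2]1-c1ccccn1`. As drawn, from left to right, this step is a 1,3-dipolar cycloaddition of an azide to an alkyne.

Reading the azide along its chain: N6 carries the methanesulfonyl group, a sulfur with a methyl group and two oxygens on it. N3 is the central nitrogen, with the formal plus charge, and N8 is the terminal nitrogen, with the formal minus charge. In the alkyne, C2 carries the pyridine ring, joined through the ring carbon next to the pyridine nitrogen, and C4 carries the hydrogen. Two bonds form, N6-C2 and N8-C4. The product holds a new five-membered ring of three nitrogens and two carbons, with the methanesulfonyl group on one ring nitrogen and the pyridine ring on the ring carbon next to it. Drawn, N3-N8 is a double bond in the azide and C2-C4 a triple bond in the alkyne, and both end up inside that ring.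

Conventions for these notes: what follows is electronic energy at B3LYP-D3(BJ)/def2-SVP in the gas phase, with each barrier counted from the complex of the two partners, wherever nothing else is named. One more: by bond order is meant the Wiberg bond order in the IAO basis, by charge the IAO charge.

How far apart are N6 and C2, and N8 and C4, near the reactant end? 3% of the way along the stretch of the path in which the bonds change, the electronic energy at B3LYP-D3(BJ)/def2-SVP in the gas phase lies 14.3 kcal/mol above the complex of the two partners; N6-C2 measures 2.47 Å (bond order 0.07), N8-C4 measures 2.43 Å (0.09).

The path runs in one stage. How high is the barrier along it? The calculation finds a barrier that comes to 20.8 kcal/mol above the complex of the two partners, in electronic energy at B3LYP-D3(BJ)/def2-SVP in the gas phase. Taking the energy at a second level on the same geometry gives a barrier that comes to 25.0 kcal/mol above the complex of the two partners, in electronic energy at ωB97M-V/def2-TZVP//B3LYP-D3(BJ)/def2-SVP in the gas phase.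

Where does the transition state lie? The transition state lies at 30% of the stretch of the path in which the bonds change. What do N6-C2 and N8-C4 measure at that point? 30% of the way along the stretch of the path in which the bonds change, the electronic energy at B3LYP-D3(BJ)/def2-SVP in the gas phase lies 20.8 kcal/mol above the complex of the two partners; N6-C2 measures 2.25 Å (bond order 0.23), N8-C4 measures 2.08 Å (0.36). How far have the two forming bonds come there by bond order? The two forming bonds have made 23% of their change in bond order at the transition state, on average: by that measure (under 40% early, over 60% late) it is early; where it lies on the way, in per cent of the stretch, is another measure.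

Same two bonds again, N6-C2 and N8-C4: 75% of the way along the stretch of the path in which the bonds change, the electronic energy at B3LYP-D3(BJ)/def2-SVP in the gas phase lies 13.0 kcal/mol below the complex of the two partners; N6-C2 measures 1.81 Å (bond order 0.78), N8-C4 measures 1.51 Å (1.07).

The path goes on beyond the point at 75% of that stretch: the energy there is still 45.6 kcal/mol above the minimum at the product end of the path. The step comes out with a -58.6 kcal/mol reaction energy between the minima at the two ends of the path, in electronic energy at B3LYP-D3(BJ)/def2-SVP in the gas phase.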